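`COc1ccc(/[N:6]=[CH:9]/[CH:5]=[CH:2]\[O:8][C:7](C)=O)cc1`

The bond to be made is N6-C7 and the bond to be broken is O8-C7, in this reaction: `COc1ccc(/[N:6]=[CH:9]/[CH:5]=[CH:2]\[O:8][C:7](C)=O)cc1>>COc1ccc([N:6](/[CH:9]=[CH:5]\[CH:2]=[O:8])[C:7](C)=O)cc1`. As drawn, from left to right, this step is a 1,5-shift of an acyl group from oxygen to nitrogen. The reactant `COc1ccc(/[N:6]=[CH:9]/[CH:5]=[CH:2]\[O:8][C:7](C)=O)cc1` is an open chain of five atoms, running N6, C9, C5, C2, O8, with an acetyl group on its oxygen end. N6 is an imine nitrogen: it carries a benzene ring with a methoxy group in the para position, and it is double-bonded to C9. C9, C5 and C2 each carry one hydrogen, and C5 and C2 share a carbon-carbon double bond. O8 is bonded to C2 and to C7, which makes this end of the chain an enol acetate. C7 is the carbonyl carbon of the acetyl group, bonded also to a methyl group and to its own carbonyl oxygen. In the product `COc1ccc([N:6](/[CH:9]=[CH:5]\[CH:2]=[O:8])[C:7](C)=O)cc1`, N6 has three single bonds, to the benzene ring, to C9 and to C7, and it is the nitrogen of an amide. The other end of the chain is an aldehyde, with C2 as its carbon and O8 as its oxygen. Along the chain the drawn bonds change as well. N6-C9 drops to a single bond. C9-C5 rises to a double bond. C5-C2 drops to a single bond. C2-O8 rises to a double bond. Neither structure carries a formal charge. The zero of every barrier is the reactant at its lowest located minimum; the barriers told here are electronic energies, all at B3LYP-D3(BJ)/def2-SVP; a solvent model enters by single points alone, on the geometries optimised in the gas phase. This step's barrier is 12.8 kcal/mol in the gas phase and 12.3 kcal/mol in a conductor-like polarizable continuum model of acetonitrile, a shift of -0.5 kcal/mol with the change of medium. In the class as counted, 155 steps, eight of ten shifts lie from -2.9 kcal/mol to -0.5 kcal/mol, around a median of -1.8 kcal/mol; this step is one of the counted; it lies at the upper edge of that span. Turning to a further step of this class, its barrier in the gas phase less 1.8 kcal/mol stands for the one in the conductor-like model of acetonitrile; the margin that goes with the estimate is 1.3 kcal/mol (so far does the span reach from its median); no error of a continuum model is in that margin, only the spread of the shift; the margin of this class is larger than half of its median shift (1.3 kcal/mol against 1.8 kcal/mol): in eight of ten counted steps the barrier shifts the same way, by -2.9 kcal/mol at one end and -0.5 kcal/mol at the other. On the present step 12.8 kcal/mol less 1.8 kcal/mol comes out at 11.0 kcal/mol; in the conductor-like model of acetonitrile the calculation finds 12.3 kcal/mol, a distance of 1.3 kcal/mol, inside the margin; had nothing been taken off, only 0.5 kcal/mol would lie between the two: this step is served better without the rule.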